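Student: Where does the transition state lie when the carboxyl group moves from carbon to oxygen in `[H]/N=C(\CC(N)=O)C(=O)O`, and how high is the barrier?

Start with what is drawn. In `[H]/N=[C:6](\C[C:5](N)=[O:2])[C:8](=O)O` the imine carbon C6 carries three things: the imine nitrogen with its hydrogen, a methylene group, and the acid carbon C8 of the carboxyl group. The methylene group leads on to the amide carbon C5, which bears an amino group and the carbonyl oxygen O2. The product is `[H]/N=[C:6]1\C[C:5]1(N)[O:2][C:8](=O)O`. There C5, C6 and the methylene carbon make up a three-membered ring, the imine stands outside that ring on C6, and C5 holds both the amino group and O2, which now carries the carboxyl group. Read as bond changes: C5-C6 forms, C8-O2 forms, and C8-C6 breaks. The double bond C5-O2 drops to a single bond. At the transition state the reacting atoms form a ring of four atoms.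

What would one expect from the structures alone? A forecaster reasoned that the amide would have to give up its stabilisation, since its oxygen should become an ester oxygen and its carbon a tetrahedral ring atom. It reasoned that C6 would receive little help from the imine nitrogen once the carboxyl carbon departs. The forecaster concluded that the product should be high in energy, and that the transition state would therefore look like the product and lie late. The barrier was expected to be high for the same reasons. On the sequence, the forecaster pictured attack of O2 on C8 as the natural opening, so that C8-O2 would develop before C8-C6 gives way. It thought that such staggered events through one saddle point would make the path run in two stages.

Now follow the path itself. Two conventions are needed: unless something else is named, an energy here is an electronic energy at B3LYP-D3(BJ)/def2-SVP in the gas phase, and a barrier is counted from the minimum at the reactant end of the path; and charges are IAO charges and bond orders are Wiberg bond orders in the IAO basis.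

Look at the acid carbon C8 in the middle of the stretch, where it sits between its old partner C6 and its new partner O2: at 50% of the stretch of the path in which the bonds change the electronic energy at B3LYP-D3(BJ)/def2-SVP in the gas phase is 82.0 kcal/mol above the minimum at the reactant end of the path, with C5-C6 at 2.03 Å (bond order 0.10), C8-O2 at 1.58 Å (0.56), C8-C6 at 1.98 Å (0.56).

Next, where is the top? The calculation locates it plainly: the transition state comes at 63% of the stretch of the path in which the bonds change. On its position, the blind forecast that the transition state would be late does not hold: judged by how far the bond changes have come, the transition state is central.

The climb to that point comes out as a barrier in electronic energy above the minimum at the reactant end of the path at B3LYP-D3(BJ)/def2-SVP in the gas phase that comes to 92.8 kcal/mol. A single-point energy on the same geometry yields a barrier in electronic energy above the minimum at the reactant end of the path at ωB97M-V/def2-TZVP//B3LYP-D3(BJ)/def2-SVP in the gas phase that comes to 92.8 kcal/mol. The blind forecast of 65.0 kcal/mol for the barrier in electronic energy above the minimum at the reactant end of the path at B3LYP-D3(BJ)/def2-SVP in the gas phase lies 27.8 kcal/mol under the calculated value.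

Beyond the top, the bond to watch is the ring closure between C5 and C6, alongside what remains between C8 and C6: at 74% of the stretch of the path in which the bonds change the electronic energy at B3LYP-D3(BJ)/def2-SVP in the gas phase is 86.3 kcal/mol above the minimum at the reactant end of the path, with C5-C6 at 1.79 Å (bond order 0.61), C8-O2 at 1.42 Å (0.86), C8-C6 at 2.26 Å (0.12).

That leaves two questions about how the changes are spread over the path. As for the sequence at C8, the blind forecast that C8-O2 would change before C8-C6 along the path has the numbers leaning in its favour: they put C8-O2 ahead in the middle of the stretch, though not by enough on every measure for a firm call. Concerning the shape of the path, the forecast that the path would run in two stages does not hold: the path has a single stage.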